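`CC1(C)C[CH2:6][CH:11]1[NH2:3]` and `[CH2:7]=[CH2:10]` are the starting structures of the first reaction, and `N[NH:12][CH3:9]` and `N[CH:2]=[CH2:13]` are those of the second reaction. The amine of the first reaction is a saturated four-membered carbon ring with an amino group and two methyl groups on it. Going round the ring, C11 bears the amino group, with N3 and H3 in it; C6 is the methylene carbon next to C11; an unlabelled methylene carbon comes next; and an unlabelled quaternary carbon with the two methyl groups closes the ring back to C11. Its partner is ethene, with C7 and C10 joined by a double bond. Bonds to hydrogen sit on both methyl groups, on the two ring methylene carbons, on C11, on the amino group and on both ethene carbons.

The second reaction starts from methylhydrazine, an open chain in which N12 carries the methyl carbon C9, one hydrogen and a terminal amino group. Its partner is aminoethene: C2 carries an amino group and a hydrogen, and a double bond ties it to the methylene carbon C13. Bonds to hydrogen sit here on C9, N12, both amino groups, C2 and C13. Neither structure of the second reaction holds a ring.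

The first reaction ends in `[H]/[N:3]=[CH:11]/C(C)(C)C[CH2:6][CH2:10][CH3:7]`. C6-C11, a bond of the ring, breaks, and the ring opens. C6-C10 forms, which ties the methylene carbon C6 to one end of ethene. N3-H3 breaks and C7-H3 forms, which carries H3 from nitrogen to the other end of ethene. C11-N3 rises to a double bond, and C10-C7 drops to a single bond. The reacting atoms H3, N3, C11, C6, C10 and C7 form a ring of six atoms at the transition state. What stands at the end is an imine: C11 keeps its hydrogen, N3 keeps one hydrogen, and the quaternary carbon now carries the two methyl groups, C11 and an unbranched butyl chain that runs through the unlabelled methylene carbon, C6, C10 and C7. C7 has become a methyl carbon.

The second reaction ends in `N[CH:2]([CH2:13][CH3:9])[NH:12]N`. C9-N12 breaks, C9-C13 forms and N12-C2 forms, which moves the methyl carbon from nitrogen to carbon and hangs N12 on C2. C2-C13 drops to a single bond. The reacting atoms C9, N12, C2 and C13 form a ring of four atoms at the transition state. At the end C2 bears one hydrogen, its amino group, the hydrazine unit through N12 and an ethyl group built from C13 and C9. Each hydrogen of the second reaction stays on the atom that bore it at the start.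

Read across both arrows, each reaction gains a new carbon-carbon bond, gives up a single bond between heavy atoms and turns a carbon-carbon double bond into a single bond. Each also ends in an open chain. The single bond given up between heavy atoms joins carbon to carbon in the first reaction and carbon to nitrogen in the second. The first reaction builds a carbon-nitrogen double bond out of a single bond, and a hydrogen changes atoms; the second reaction builds a new carbon-nitrogen single bond, and a methyl carbon changes atoms. The ring at the transition state holds six atoms in the first reaction and four in the second. Side by side, in the first reaction a hydrogen is among the atoms whose bonds form or break, in the second reaction none is; both start from two molecules and end as one; the two are paired because their electronic barriers lie within 5.0 kcal/mol, their heavy atoms within three, they share no molecule and are not of one class.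

Each barrier is counted from the separated molecules; all stand at ωB97M-V/def2-TZVP on geometries from B3LYP-D3(BJ)/def2-SVP in the gas phase. Temperature 298.15 K; zero-point and thermal terms from a frequency calculation at B3LYP-D3(BJ)/def2-SVP. The barrier of the first reaction, kind by kind, in kcal/mol: 74.5 (electronic energy), 73.0 (with zero-point energy), 72.2 (enthalpy), 83.8 (free energy, harmonic, 1 atm), 82.2 (free energy, low modes after Grimme, 1 M). For the second reaction, in kcal/mol: 79.1 in electronic energy, 78.8 with zero-point energy, 78.1 as an enthalpy, 90.6 as a free energy (harmonic, 1 atm), 88.7 as a free energy (low modes after Grimme, 1 M). From 1 atm to 1 M both free-energy barriers fall by 1.9 kcal/mol at 298.15 K (RT ln 24.46): in each reaction two molecules become one saddle point. The low modes' treatment after Grimme moves the first reaction's barrier by +0.3 and the second's by 0.0 kcal/mol in the last step, apart from the standard state.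

In electronic energy the second reaction's barrier is the higher by 4.6 kcal/mol, in free energy (low modes after Grimme, 1 M) by 6.5 kcal/mol: the gap has grown by 1.9 kcal/mol. Zero-point energy gives -1.2, the step to enthalpy -0.1, the step to free energy -0.9 and the last step +0.3 kcal/mol to the first reaction's barrier less the second's; a plus raises the first reaction's barrier against the second's. No other step moves the gap as far as zero-point energy does; that step leads in 57 of every 100 pairs of this kind (a hydrogen at the changing bonds in one reaction alone; both from two molecules to one) chosen as this one is, computed alike, in which one step leads at all. Zero-point energy shifts the first reaction's barrier by -1.5 and the second reaction's by -0.3 kcal/mol; the lower of the two steps is the first reaction's.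

N3-H3 breaks, and it sits in the amino group on C11, the ring carbon that carries nitrogen in the four-membered amine. As drawn, the first reaction starts with seventeen bonds to hydrogen, the second with eleven. The first reaction has seventeen modes above 2,500 cm-1 in the two separate molecules and sixteen at the saddle point; the second has eleven and eleven; in both the first count equals the number of bonds to hydrogen atoms; in the first reaction one bond to hydrogen breaks, N3-H3, and one such mode is missing at the saddle point; in the second reaction none breaks and none is missing. Of the two zero-point steps the modes above 2,500 cm-1 give -5.0 in the first reaction and +0.1 kcal/mol in the second, the lower in the first reaction; all other modes together give +3.5 in the first and -0.4 kcal/mol in the second. The zero-point step is the lower where a hydrogen is among the atoms whose bonds form or break, as in 67 of 100 pairs of this kind; here every pair of the kind is counted, whichever step leads, and only the two zero-point steps are compared. The modes above 2,500 cm-1 are the stretches of the bonds to hydrogen; in the first reaction the hydrogen whose bond breaks has no such stretch at the saddle point, and that stretch's zero-point energy comes off the barrier; the modes above 2,500 cm-1 put 5.1 kcal/mol between the two zero-point steps, and all other modes together close 3.9 kcal/mol of that gap again.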